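Notes on this step, for later. The reaction as drawn: `FC(F)C[CH:2]=[O+:8][BH3-:1]>>FC(F)C[CH2:2][O:8][BH2:1]`.

Left side to begin with. C2 is the carbon of the double bond to O8, and it carries one hydrogen and a methylene group. That methylene group is joined to a carbon with two fluorines on it, so the fluorinated carbon stands two bonds away from C2. O8 has a formal plus charge and is bonded to B1. B1 has a formal minus charge and three hydrogens, H1 among them; in the drawing the three look alike, and the label simply picks one out.

The step drawn here, read from left to right, is a hydride shift from boron to carbon in the Lewis adduct of a borane and a carbonyl compound.

Now the right side. H1 has gone from B1 to C2: H1-C2 forms and B1-H1 breaks, in the same step. C2-O8 is drawn double on the left and single on the right. C2 has four neighbours on the right against three on the left: O8, the methylene group and two hydrogens. B1 has three neighbours on the right against four on the left: O8 and two hydrogens. The right side shows no formal charges. Neither carbon-fluorine bond is among those drawn as changing.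

One convention for the numbers: what follows is electronic energy at B3LYP-D3(BJ)/def2-SVP in the gas phase wherever nothing else is named, with each barrier counted from the minimum at the reactant end of the path. By bond order is meant the Wiberg bond order in the IAO basis.

Where does the transition state lie? The transition state lies at 0% of the stretch of the path in which the bonds change.

How far have H1-C2 and B1-H1 moved at the transition state? The two forming and breaking bonds have made 5% of their change in bond order at the transition state, on average: by that measure (under 40% early, over 60% late) it is early; where it lies on the way, in per cent of the stretch, is another measure.

How high does the transition state stand? The climb comes out as a barrier in electronic energy above the minimum at the reactant end of the path at B3LYP-D3(BJ)/def2-SVP in the gas phase that comes to 14.2 kcal/mol, and right beside it the calculation gives a barrier in electronic energy above the minimum at the reactant end of the path at ωB97M-V/def2-TZVP//B3LYP-D3(BJ)/def2-SVP in the gas phase that comes to 12.5 kcal/mol.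

Now along the path. The atom to watch is H1, with its bond to B1 on one side and its new bond to C2 on the other. The two labels to read are H1-C2 and B1-H1: 25% into the stretch of the path in which the bonds change, the electronic energy at B3LYP-D3(BJ)/def2-SVP in the gas phase stands at 11.6 kcal/mol above the minimum at the reactant end of the path; H1-C2 is 1.78 Å long (bond order 0.20), B1-H1 is 1.29 Å long (0.69).

Same two labels at the next stop, H1-C2 and B1-H1: 98% into that stretch the energy stands at -16.2 kcal/mol; H1-C2 is 1.12 Å long (bond order 0.88), B1-H1 is 2.00 Å long (0.04).

At 98% of that stretch the path is not yet at its end: the energy there lies 24.5 kcal/mol above the minimum at the product end of the path. The calculation gives a reaction energy in electronic energy between the minima at the two ends of the path at B3LYP-D3(BJ)/def2-SVP in the gas phase that comes to -40.7 kcal/mol.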